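Which bonds change in `CC(C)O[C:7](=[O:6])[CH:9]=[C:4]=[O:3].C[C:2]#[CH:10]>>CC(C)O[c:7]1[o:6][cH:10][c:2](C)[c:4](=[O:3])[cH:9]1`, and what barrier does this step have?

The ketene `CC(C)O[C:7](=[O:6])[CH:9]=[C:4]=[O:3]` carries the ester group on its CH carbon: C9 is bonded to the central ketene carbon C4 and to the ester carbon C7. C7 bears the carbonyl oxygen O6 and the isopropoxy group, and C4 bears O3. In the alkyne `C[C:2]#[CH:10]`, C2 carries the methyl group and C10 carries one hydrogen. As drawn, from left to right, this step is a [4+2] cycloaddition of an alpha-oxoketene with an alkyne to a 4H-pyran-4-one.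

The four-atom chain O6, C7, C9, C4 supplies its two ends, O6 and C4, and the alkyne supplies C10 and C2. Two bonds form: O6-C10 joins the carbonyl oxygen to the alkyne carbon that bears the hydrogen, and C4-C2 joins the central ketene carbon to the alkyne carbon that bears the methyl group. Within the chain, C7-C9 rises to a double bond, while O6-C7 and C9-C4 each drop to a single bond. The triple bond C10-C2 of the alkyne is a double bond in the product.

The product `CC(C)O[c:7]1[o:6][cH:10][c:2](C)[c:4](=[O:3])[cH:9]1` holds a six-membered ring, closed by the two new bonds, with O6 as the ring oxygen. In it, C7 bears the isopropoxy group next to O6, C4 bears O3 as the ring ketone, C2 bears the methyl group, and C10 bears its hydrogen next to O6.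

Geometries from B3LYP-D3(BJ)/def2-SVP; on them electronic energies in the gas phase, barriers from the separated molecules. 24.5 kcal/mol at B3LYP/def2-SVP, 19.0 kcal/mol at B3LYP-D3(BJ)/def2-SVP: this step's barrier moves by -5.5 kcal/mol between the two. Its class, 127 steps computed alike, has a median of -6.0 kcal/mol for that change, with eight of ten from -6.9 kcal/mol to -5.2 kcal/mol: this step lies inside that span. What to allow for on a next step of this class computed alike: 0.9 kcal/mol around the barrier at B3LYP/def2-SVP with the class's median added, as in eight of ten or more of these steps. For this step the sum is 18.5 kcal/mol and the barrier at B3LYP-D3(BJ)/def2-SVP 19.0 kcal/mol: 0.5 kcal/mol apart, within the allowance; without the median added the miss is 5.5 kcal/mol; this step is one of the 127 steps counted. B3LYP-D3(BJ)/def2-SVP puts this step's barrier too low: on the same geometries ωB97M-V/def2-TZVP gives 27.4 kcal/mol.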